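The forecaster could see the structures and the bonds that change, and it could see no number of the calculation. The step as drawn is `[CH2:4](CCC[N:8](CCN(C)C)[C@@H](C1CCCCC1)C(=O)NCc1cc(C(F)(F)F)cc(c1)C(F)(F)F)[Br:2]>>C(NC([C@H](C1CCCCC1)[N+:8]1([CH2:4]CCC1)CCN(C)C)=O)c1cc(C(F)(F)F)cc(C(F)(F)F)c1.[Br-:2]`

What happens here is a ring closure in which an amine drives out bromide from its own chain. In the reactant, N8 is a neutral tertiary nitrogen that carries a chain of four carbons, and the last of these, C4, bears Br2. N8-C4 forms and C4-Br2 breaks. The product is a cation with a five-membered ring, beside a bromide anion.

What should the barrier be? The forecaster expected bromide to be a good leaving group and C4 to be an unhindered primary carbon. It reasoned that the tether should reduce the cost of bringing the two reacting ends together. The forecaster thought the amide hydrogen could reach the departing bromide through a weak contact. Against this, N8 would have to become a quaternary centre beside a branched carbon bearing the cyclohexyl ring and the amide. The forecaster judged both sets of factors and guessed one figure for the barrier.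

What should the two changing bonds look like? The forecaster reasoned that in the gas phase only the molecule itself could stabilise the separating charges. It concluded that the transition state should be late and strongly polarised. It expected C4-Br2 to be stretched well beyond its normal length and N8-C4 to be fairly short.

The origin of both geometries and energies is OrbMol v2, which is a neural network potential. Energies are gas-phase free energy (298 K and 1 atm, low modes treated after Grimme), measured from the starting minimum.

Overall, the step comes out with a -4.6 kcal/mol reaction energy, from the first minimum to the last, the products lying together as an ion pair. How high is the climb? The computation returns a barrier of 26.8 kcal/mol. The blind forecast of 22.5 kcal/mol for the barrier lay 4.3 kcal/mol too low. One starting conformer underlies the barrier.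

How far have the two bonds changed at the saddle point? The bond orders are Wiberg's, taken from GFN2-xTB. The optimised structure has a bond order of 0.35 for N8-C4 in the transition state and a bond order of 0.52 for C4-Br2.

Now the bond to bromine. The computed structures show C4-Br2 at 1.95 Å at the path's start and C4-Br2 measuring 2.53 Å at the saddle. The forecast of 2.60 Å for C4-Br2 lay 0.07 Å too long.

There remains the new bond to nitrogen. Here the structures show N8-C4 at 2.01 Å at the transition state and N8-C4 measuring 1.53 Å in the path's last minimum. The blind guess of 2.05 Å for N8-C4 in the transition structure came out 0.04 Å too long. The potential aims to copy ωB97M-V in def2-TZVPD.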